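Which bonds have to be made and broken, atom by atom, in `C[C:2]1=[CH:1][CH2:6][C:7](c2cccc(F)c2)=[CH:9][CH2:4]1>>C[c:2]1[cH:1][cH:6][c:7](-c2cccc(F)c2)[cH:9][cH:4]1.[H][H]`?

As drawn, from left to right, this step is a loss of dihydrogen from a cyclohexa-1,4-diene to an arene.

One bond is new on the product side: H6-H4, which joins the hydrogen atoms that C6 and C4 carry in the reactant. The bonds that are gone are C6-H6 and C4-H4.

What is each molecule? The reactant is a six-membered carbon ring that runs C2, C1, C6, C7, C9, C4, with double bonds at C1-C2 and C7-C9. The product side holds two molecules: dihydrogen, and a biaryl whose methylated ring is built from those six carbons.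

What sits at the reacting atoms? C6 and C4 are the methylene carbons of the diene, and each bears one further hydrogen. C6 stands next to C7, which carries a fluorophenyl ring with its fluorine meta to the bond to C7. C4 stands next to C2, which carries the methyl group.

What becomes of the ring bonds? C6-C1, C6-C7, C2-C4 and C4-C9 are single in the diene and gain double-bond character in the arene. C1-C2 and C7-C9 become ring bonds of the arene.

The comparison is of electronic energies in the gas phase; a reaction energy is the difference between the separate, relaxed molecules of the two sides; both levels are run on one set of geometries, from B3LYP-D3(BJ)/def2-SVP.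

This step's reaction energy reads -1.7 kcal/mol at B3LYP/def2-SVP and -0.3 kcal/mol at B3LYP-D3(BJ)/def2-SVP: a shift of +1.4 kcal/mol.

Over 117 counted steps of this class, the median shift is +1.3 kcal/mol and eight of ten fall between +1.2 kcal/mol and +1.9 kcal/mol; this step, one of those counted, lies inside that span.

On a further step of the class, the reaction energy at B3LYP-D3(BJ)/def2-SVP is estimated as the one at B3LYP/def2-SVP plus 1.3 kcal/mol, with a margin of 0.6 kcal/mol (how far the span above reaches from its median); such a margin covers the move from one level to the other and says nothing of the error left at the second.

This step by the rule: -1.7 kcal/mol plus 1.3 kcal/mol comes to -0.4 kcal/mol, against -0.3 kcal/mol at B3LYP-D3(BJ)/def2-SVP; 0.1 kcal/mol apart, inside the margin.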